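A: Start with what is drawn. The reactant `C=[CH:2][C:1](=O)[NH:9]C(C)N` is an amide. C1 is the carbonyl carbon, and it is bonded to the vinyl carbon C2 on one side and to N9 on the other. N9 carries H9 and an ethyl-derived carbon that bears a methyl group and an amino group.

B: And the products?

A: `CC(N)[N:9]=[C:1]=O` and `C=[CH2:2]`. H9 leaves nitrogen, so N9-H9 breaks. The new bond C2-H9 forms. The link C1-C2 breaks. N9-C1 rises to a double bond in the cumulated product. The reacting atoms form a ring of four atoms at the transition state.

B: What would one expect from the structures alone?

A: The forecaster pictured a cyclic hydrogen transfer with cleavage of the carbon-carbon bond in the same event, and it expected one stage through one transition state. The forecaster reasoned that hydrogen motion is the lighter coordinate, so that rupture of the bond to nitrogen should start things and the new bond to carbon should come after it. The forecaster judged the carbon-carbon cleavage to be the costly part, and it guessed a central transition state. The forecaster thought an amide nitrogen would be reluctant to release its hydrogen, and it expected a demanding climb.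

B: Then walk the path. What conventions apply?

A: Two notes: barriers are counted from the minimum at the reactant end of the path; unless something else is named they are given in electronic energy, in the gas phase, at B3LYP-D3(BJ)/def2-SVP. Also, the bond orders are of Wiberg's kind, in the IAO basis and the charges are IAO charges.

B: Where do the three changing bonds stand on the way up?

A: Look at H9 between N9 and C2, and at the carbon-carbon link: 26% into the stretch of the path in which the bonds change, the electronic energy at B3LYP-D3(BJ)/def2-SVP in the gas phase stands at 69.6 kcal/mol above the minimum at the reactant end of the path; C2-H9 is 1.46 Å long (bond order 0.25), N9-H9 is 1.32 Å long (0.54), C1-C2 is 1.70 Å long (0.74).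

B: Where does the top come?

A: In the calculation, the transition state comes at 36% of the stretch of the path in which the bonds change. The climb comes out as a 76.7 kcal/mol barrier in electronic energy above the minimum at the reactant end of the path at B3LYP-D3(BJ)/def2-SVP in the gas phase. A second level on the same geometry gives a 79.9 kcal/mol barrier in electronic energy above the minimum at the reactant end of the path at ωB97M-V/def2-TZVP//B3LYP-D3(BJ)/def2-SVP in the gas phase.

B: How does that sit with the estimate?

A: On the height, the blind forecast of 48.0 kcal/mol for the barrier in electronic energy above the minimum at the reactant end of the path at B3LYP-D3(BJ)/def2-SVP in the gas phase lies 28.7 kcal/mol under the calculated value.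

B: And the position of the saddle point?

A: The blind forecast that the transition state would be central holds: judged by how far the bond changes have come, the transition state is central.

B: What about hydrogen against the carbon skeleton at the top?

A: There, at the transition state, C1-C2 is less advanced than N9-H9.

B: Which of the two bonds to H9 goes ahead of the other?

A: As to the sequence, the blind forecast that N9-H9 would change before C2-H9 along the path has the numbers leaning in its favour: they put N9-H9 ahead, though not by enough on every measure for a firm call.

B: Is there any break in the course of the bond changes?

A: Regarding the shape of the path, the forecast that the path would run in one stage holds: along the path the bonds change in one stage.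

B: Then show me the product end, where the two fragments part.

A: Look at the separation of C1 and C2 and at H9 on its new carbon: 94% into the stretch of the path in which the bonds change, the electronic energy at B3LYP-D3(BJ)/def2-SVP in the gas phase stands at 44.7 kcal/mol above the minimum at the reactant end of the path; C2-H9 is 1.08 Å long (bond order 0.90), N9-H9 is 2.00 Å long (0.01), C1-C2 is 2.20 Å long (0.12).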